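Bonds to follow in `C[N:8](C)[C@@:4]1(COc2ccccc2)[N:6]=[N:2]1>>C[N:8](C)[C:4]COc1ccccc1.[N:6]#[N:2]`: C4-N6 and C4-N2 both break. As drawn, from left to right, this step is a loss of dinitrogen from a diazirine to a carbene. The reactant holds a three-membered ring. C4 also carries N8 of the dimethylamino group and a methylene linked through oxygen to the phenyl ring. N6-N2 is drawn double in the ring and triple in the product, and N8-C4 is drawn single on both sides. Open questions for later me: do the two ring bonds to C4 stretch evenly, or does one run ahead? What becomes of N8-C4 and N6-N2 on the way? Where on the path does the saddle point lie, and how high is it?

Start with the intact ring: the reactant has C4-N6 measuring 1.48 Å at the reactant end of the path and C4-N2 measuring 1.49 Å. The saddle point shows C4-N6 at 1.67 Å and C4-N2 at 1.95 Å at the transition state. Charges are IAO charges and bond orders are Wiberg bond orders in the IAO basis, at B3LYP-D3(BJ)/def2-SVP. In those terms the two ring bonds stand at C4-N6 with a bond order of 0.72 at the transition state and C4-N2 with a bond order of 0.52. How far has each come? C4-N6 has covered 22% of the way to its product bond order, and C4-N2 has covered 43% of the way to its product bond order. C4-N2 is further along than C4-N6 at the transition state. For the nitrogen pair and the amino side, the saddle point carries N6-N2 with a bond order of 2.26 at the transition state and N8-C4 with a bond order of 1.34.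

Which charge does C4 hold along the way? The calculation has 0.21 e on C4 at the reactant end of the path and 0.06 e on C4 at the transition state.

And the shape of the path? The path has a single stage, and the transition state is early.

Now the height. The level is ωB97M-V/def2-TZVP//B3LYP-D3(BJ)/def2-SVP in the gas phase and the energies are given in electronic energy, unless something else is named; a barrier is counted from the reactant at its lowest located minimum. The climb to the saddle point is a barrier in electronic energy above the reactant at its lowest located minimum at ωB97M-V/def2-TZVP//B3LYP-D3(BJ)/def2-SVP in the gas phase that comes to 19.6 kcal/mol. Where does the step end? Carbene and dinitrogen close it with a reaction energy in electronic energy between the separate, relaxed molecules of the two sides at ωB97M-V/def2-TZVP//B3LYP-D3(BJ)/def2-SVP in the gas phase that comes to -22.3 kcal/mol.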